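`O=[N+]([O-])c1ccc(C[C:2]#[CH:8])cc1.Cl[B:6](Cl)[Cl:1]`

C2-B6 and C8-Cl1 have to be made and B6-Cl1 has to be broken in `O=[N+]([O-])c1ccc(C[C:2]#[CH:8])cc1.Cl[B:6](Cl)[Cl:1]>>O=[N+]([O-])c1ccc(C/[C:2](=[CH:8]/[Cl:1])[B:6](Cl)Cl)cc1`. As drawn, from left to right, this step is a haloboration of an alkyne, boron and the halogen adding to one side over four centres.

Notes to self, left-hand side: the organic partner is a benzene ring with two groups para to each other. One is a nitro group, drawn with a positive nitrogen and a negative oxygen. The other is a methylene group, and that methylene carbon carries the alkyne. C2 is the internal alkyne carbon, bonded to the methylene carbon and triply bonded to C8. C8 is the terminal alkyne carbon and bears one hydrogen. The second partner is boron trichloride, with no formal charge on any atom. Its boron, B6, is three-coordinate as drawn and bears only chlorines. One of these is the reacting chlorine, Cl1; the other two carry no label.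

Right-hand side: C2-C8 is drawn triple in the alkyne and double in the product. C2 now bears the methylene carbon and B6, on top of that double bond. C8 now bears Cl1 and its hydrogen. B6 now bears C2 and two chlorines, and it is still three-coordinate as drawn. Across the C2-C8 double bond, the drawing puts Cl1 cis to B6 and trans to the methylene carbon.

Both barriers start from the separated molecules; B3LYP-D3(BJ)/def2-SVP is the level of geometries, harmonic frequencies and energies alike; the gases are ideal, 1 atm each, 298.15 K; in this class two molecules meet at the saddle point. Zero-point energy, thermal enthalpy and entropy all change on the way up; the first two changes, and minus the temperature times the third, make the electronic barrier a free energy of activation. This step's barrier: 14.2 kcal/mol in electronic energy, 27.2 kcal/mol in free energy; the correction is +13.0 kcal/mol. Taken alone the entropy term amounts to +12.7 kcal/mol; joining two freely moving molecules into one unit at the saddle point trades translation and rotation for vibration. Among 87 steps of this class the correction runs from +11.2 kcal/mol to +13.9 kcal/mol in four cases of five, with +12.6 kcal/mol as its median; the step told here lies inside that range. The rule to carry over: electronic barrier plus 12.6 kcal/mol gives the barrier in free energy, within 1.4 kcal/mol for at least four in five counted steps. On this step the rule predicts 26.8 kcal/mol, the calculation finds 27.2 kcal/mol, 0.4 kcal/mol away, inside the margin.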